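Read the groups on the reacting atoms straight off the drawing with me: `O=C(C(F)(F)F)[C@:3]1(C(F)(F)F)[CH2:5][C:7](=O)[O:6]1>>O=[C:7]=[O:6].O=C(C(F)(F)F)[C:3](C(F)(F)F)=[CH2:5]`. As drawn, from left to right, this step is a loss of carbon dioxide from a beta-lactone ([2+2] cycloreversion to an alkene).

What sits at those atoms? On the left you have one molecule, `O=[C:7]1[CH2:5][C@:3](C(=O)C(F)(F)F)(C(F)(F)F)[O:6]1`, and it holds a four-membered ring. C3 carries a trifluoromethyl group and a trifluoroacetyl group, and it bears no hydrogen. The trifluoroacetyl group is a ketone carbonyl with a second trifluoromethyl group on its far side. The drawing also marks a definite configuration at C3. C5 is a methylene carbon, bonded to C3 and to C7. C7 is the ring's carbonyl carbon, and O6 is the ring oxygen that links it to C3.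

Which bonds are gone on the right? Two bonds break: C5-C7 and C3-O6. And which are new? No pair of atoms gains a bond where the left side had none. Instead, C5-C3 rises to a double bond, and O6-C7 rises to a double bond.

What do you find on the right, then? There are two molecules. One is carbon dioxide, `O=[C:7]=[O:6]`, made of C7, O6 and the carbonyl oxygen that C7 carried in the ring. The other is `[CH2:5]=[C:3](C(=O)C(F)(F)F)C(F)(F)F`, an alkene with C5 as its methylene end. Its double bond is joined directly to the ketone carbonyl, and the drawing marks no configuration at C3 on this side.

The class is one in which one molecule becomes two; the geometries, the harmonic frequencies and the energies all come from one level, B3LYP-D3(BJ)/def2-SVP in the gas phase; both reaction energies are differences between the separate, relaxed molecules of the two sides, product side less reactant side; each species counts as an ideal gas at 1 atm, 298.15 K. A correction of -13.5 kcal/mol leads from this step's reaction energy of -15.2 kcal/mol in electronic energy to -28.7 kcal/mol in free energy. -12.2 kcal/mol is the entropy term by itself: splitting one molecule into two trades vibration for translation and rotation; beside the entropy term stands -1.3 kcal/mol of zero-point energy and thermal enthalpy. Over 8,144 computed steps of every class in which one molecule becomes two (up to 24 non-hydrogen atoms), the middle one of the corrections is -15.1 kcal/mol; four in five stay between -17.1 kcal/mol and -13.3 kcal/mol; so a step of no known class is estimated by its electronic reaction energy less 15.1 kcal/mol, with 2.0 kcal/mol as the margin. The margin is too narrow for some kinds of splitting, though, which take off about 18 kcal/mol. Set apart as this class, 172 counted steps show a median correction of -13.4 kcal/mol, with -14.3 kcal/mol to -13.1 kcal/mol for four in five; this step lies inside that range. On a further step of the class the estimate of the reaction energy in free energy is its electronic reaction energy less 13.4 kcal/mol, give or take 0.9 kcal/mol (how far that range reaches from its median); neither margin says how accurate a reaction energy is at this level: each measures the spread of the correction. The coarser rule, worked on this step, gives -30.3 kcal/mol where the calculation has -28.7 kcal/mol: 1.6 kcal/mol apart, inside the coarser rule's margin of 2.0 kcal/mol. With the class known, -15.2 kcal/mol less 13.4 kcal/mol comes to -28.6 kcal/mol, which leaves 0.1 kcal/mol to the computed -28.7 kcal/mol, inside the class's margin of 0.9 kcal/mol; here the class's rule comes nearer.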